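The groups on and next to the reacting atoms can be read straight from the structures: `Fc1cccc([C@:5]23O[C@H:3]([CH:7]=[CH:9]2)[C:6](C(F)(F)F)=[C:8]3C(F)(F)F)c1>>Fc1cccc(-[c:5]2o[cH:3][cH:7][cH:9]2)c1.FC(F)(F)[C:6]#[C:8]C(F)(F)F`. The step drawn here, read from left to right, is a retro-Diels-Alder loss of an alkyne from a 7-oxanorbornadiene to a furan. In the reactant an oxygen bridge spans two bridgehead carbons, C5 and C3. C5 carries a phenyl ring with a fluorine meta to the point of attachment, and it has no hydrogen. C3 carries a hydrogen. Two carbon bridges also link C5 and C3. One consists of C8 and C6, joined by a double bond, and each of these carbons bears a trifluoromethyl group; C8 stands on C5, and C6 stands on C3. The other consists of C9 and C7, also joined by a double bond, and each of these carbons bears a hydrogen; C9 stands on C5, and C7 stands on C3. The oxygen bridge closes a five-membered ring with each carbon bridge, and the two carbon bridges and the bridgeheads make up a six-membered ring. Read from left to right, two bonds break, C5-C8 and C3-C6, and no bond forms. The loss of these two bonds frees the bridge that holds the trifluoromethyl groups as a separate molecule. In that alkyne, C6-C8 rises to a triple bond, and C6 and C8 each bear one trifluoromethyl group. In the furan, C5-C9 and C7-C3 each rise to a double bond, and C9-C7 drops to a single bond. C5 retains the fluorophenyl ring, and C3 retains its hydrogen. Gas phase, electronic energies, barriers from the reactant at its lowest located minimum; the geometries come from B3LYP-D3(BJ)/def2-SVP. At B3LYP-D3(BJ)/def2-SVP this step's barrier is 28.6 kcal/mol, at B3LYP-D3(BJ)/def2-TZVP 26.2 kcal/mol: a move by -2.4 kcal/mol. Over 153 steps of the class, computed alike, that change has a median of -1.6 kcal/mol; its middle eight tenths run from -2.4 kcal/mol to -1.2 kcal/mol: this step lies at the lower edge of that span. In eight of ten or more of these steps the class's median, added to the barrier at B3LYP-D3(BJ)/def2-SVP, gave the barrier at B3LYP-D3(BJ)/def2-TZVP to within 0.8 kcal/mol: on a next step of the class computed alike allow for that much. On this step itself 28.6 kcal/mol with the median added gives 27.0 kcal/mol, 0.8 kcal/mol from the 26.2 kcal/mol at B3LYP-D3(BJ)/def2-TZVP: within that allowance. B3LYP-D3(BJ)/def2-TZVP puts this step's barrier too low: on the same geometries ωB97M-V/def2-TZVP gives 35.7 kcal/mol.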